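`CC(=O)O[B:6](OC(C)=O)[C@@H:3]1[CH:8]=[CH:5][CH:9]=[CH:2]1`

I start with the drawing. The ring holds five carbons. B6 bears two acetate groups, each joined to it through an oxygen. B6 also sits on C3, and C3 has C8 and C2 as its neighbours in the ring. C8-C5 is drawn double, and so is C9-C2. Here is the step, with its labels: `CC(=O)O[B:6](OC(C)=O)[C@@H:3]1[CH:8]=[CH:5][CH:9]=[CH:2]1>>CC(=O)O[B:6](OC(C)=O)[C@H:8]1[CH:3]=[CH:2][CH:9]=[CH:5]1`. I read it off atom by atom. B6-C8 forms and B6-C3 breaks. In the drawing, C3-C2 rises to a double bond, C5-C9 rises to a double bond, C8-C5 drops to a single bond and C9-C2 drops to a single bond.

The step drawn here, read from left to right, is a [1,5]-sigmatropic shift of a boryl group around a cyclopentadiene ring.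

The molecules on the two sides of this step are the same, though atoms have changed places: the step is degenerate.

First come the expectations from the structures. The forecaster reasoned that the path would be symmetric about its midpoint. It reasoned that the transition state should therefore lie at the centre, with B6 bridging C3 and C8. The forecaster expected neither bond change to lead, so the two should run together. The forecaster expected a single saddle point with no intermediate, so the path should run in one stage. Then the height. The forecaster reasoned that the empty orbital on boron would make the bridging easy. It argued that lone pairs from the acetate oxygens would reduce the availability of that orbital. The forecaster judged that the barrier would come from the balance of those two effects.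

Now I want the calculation. What follows is electronic energy at B3LYP-D3(BJ)/def2-SVP in the gas phase wherever nothing else is named, with each barrier counted from the minimum at the reactant end of the path. The bond orders are of Wiberg's kind, in the IAO basis.

I fix on B6-C8 and B6-C3, and at 24% of the stretch of the path in which the bonds change the electronic energy at B3LYP-D3(BJ)/def2-SVP in the gas phase is 4.0 kcal/mol above the minimum at the reactant end of the path, with B6-C8 at 2.08 Å (bond order 0.20), B6-C3 at 1.61 Å (0.81).

Where does the transition state lie? The transition state comes at 50% of the stretch of the path in which the bonds change. The blind forecast that the transition state would be central holds: the two forming and breaking bonds have made 53% of their change in bond order at the transition state, on average: by that measure (under 40% early, over 60% late) it is central; where it lies on the way, in per cent of the stretch, is another measure.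

How high is it? The calculation gives an 8.8 kcal/mol barrier in electronic energy above the minimum at the reactant end of the path at ωB97M-V/def2-TZVP//B3LYP-D3(BJ)/def2-SVP in the gas phase. Beside it stands an 8.5 kcal/mol barrier in electronic energy above the minimum at the reactant end of the path at B3LYP-D3(BJ)/def2-SVP in the gas phase. The blind forecast of 18.0 kcal/mol for the barrier in electronic energy above the minimum at the reactant end of the path at B3LYP-D3(BJ)/def2-SVP in the gas phase was 9.5 kcal/mol too high.

Do B6-C8 and B6-C3 change together? B6-C8 reaches half of its change at 45% of the stretch of the path in which the bonds change, and B6-C3 reaches half of its change at 51% of that stretch. The blind forecast that the two bonds would change together along the path has the numbers leaning against it: they put B6-C8 ahead, though not by enough on every measure for a firm call.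

Does the path have one stage or more? The forecast that the path would run in one stage holds: the path runs in one stage.

I go back to B6-C8 and B6-C3, and at 97% of the stretch of the path in which the bonds change the electronic energy at B3LYP-D3(BJ)/def2-SVP in the gas phase is 2.5 kcal/mol above the minimum at the reactant end of the path, with B6-C8 at 1.59 Å (bond order 0.86), B6-C3 at 2.26 Å (0.13).

The point at 97% of that stretch is not the path's end: its energy stands 2.3 kcal/mol above the minimum at the product end of the path.

Last comes a 0.2 kcal/mol reaction energy in electronic energy between the minima at the two ends of the path at B3LYP-D3(BJ)/def2-SVP in the gas phase.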